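Start with what the drawing carries, `C[CH:5]([OH:3])[CH:9](C)O>>C[CH2:5][C:9](C)(O)[OH:3]`: C5 bears a methyl group, a hydrogen and the hydroxyl oxygen O3, while its neighbour C9 bears a methyl group, a second hydroxyl group and H9. Which bonds must change? C9-H9 and C5-O3 break, C5-H9 and C9-O3 form, and O3 and H9 trade places between the two carbons. The product `C[CH2:5][C:9](C)(O)[OH:3]` has both hydroxyl groups on C9. At the transition state the reacting atoms form a ring of four atoms.

The drawing settles which bonds change, but it holds no length and no energy, and at this stage a careful reader has only expectations. The forecaster reasoned that this should be among the most demanding elementary steps in neutral organic chemistry because both migrating groups would have to bridge the same pair of carbons at once. The forecaster thought the methyl groups and the second hydroxyl group would be a minor help. The forecaster pictured H9 near the midpoint between C5 and C9. It expected the bond being left to have lost more of its order than the new bond had gained, and it judged C9-H9 to be the further along of the two.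

What, then, does the saddle point look like? The optimised structure has 1.52 Å for C5-H9 and 2.24 Å for C9-O3 and 1.66 Å for C9-H9 and 2.04 Å for C5-O3 at the transition state. For comparison, the reactant starts with a C9-H9 distance of 1.11 Å at the reactant end of the path and a C5-O3 distance of 1.42 Å. On the bond that H9 is forming, the blind forecast of 1.38 Å for C5-H9 at the transition state is 0.14 Å shorter than the calculated value. The forecast of 1.32 Å for C9-H9 is 0.34 Å shorter than the calculated value.

Lengths alone leave open how far each bond has come, and a scale is needed: bond orders are Wiberg bond orders in the IAO basis and charges are IAO charges, at B3LYP-D3(BJ)/def2-SVP. Take the hydrogen first. C9-H9 has covered 70% of the way to its product bond order at the transition state, and C5-H9 has covered 42% of the way to its product bond order. The blind forecast that C9-H9 would be further along than C5-H9 at the transition state holds: at the transition state, C9-H9 is further along than C5-H9.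

What of the oxygen? C5-O3 has covered 72% of the way to its product bond order at the transition state, and C9-O3 has covered 15% of the way to its product bond order. As for the sequence, along the path C9-O3 lags behind C5-O3, and along the path C9-H9 changes before C9-O3.

Where does this point lie between the two ends? The saddle point is central, and the four forming and breaking bonds have made 50% of their change in bond order on average at the transition state. Is there any sign of a separate intermediate? The path runs in one stage, with a synchronicity of 0.72 at the transition state.

What charge do the two travelling atoms carry? They start with 0.10 e on H9 at the reactant end of the path and -0.55 e on O3. At the saddle point come -0.09 e on H9 at the transition state and -0.83 e on O3.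

Only now can the cost be asked about, and it needs a convention: energies are given in electronic energy at ωB97M-V/def2-TZVP//B3LYP-D3(BJ)/def2-SVP in the gas phase, unless something else is named, and a barrier is counted from the minimum at the reactant end of the path. The calculation gives a barrier of 97.2 kcal/mol in electronic energy above the minimum at the reactant end of the path at ωB97M-V/def2-TZVP//B3LYP-D3(BJ)/def2-SVP in the gas phase. The blind forecast of 72.0 kcal/mol for the barrier in electronic energy above the minimum at the reactant end of the path at ωB97M-V/def2-TZVP//B3LYP-D3(BJ)/def2-SVP in the gas phase lies 25.2 kcal/mol under the calculated value. And where does the step end? It closes with a reaction energy in electronic energy between the minima at the two ends of the path at ωB97M-V/def2-TZVP//B3LYP-D3(BJ)/def2-SVP in the gas phase that comes to -8.9 kcal/mol.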